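I look at the drawing before anything else: `COC[N:9]=[N+:1]=[N-:2].CS(=O)(=O)/[CH:5]=[CH:7]/C>>COC[N:9]1[N:1]=[N:2][C@@H:7](C)[C@@H:5]1S(C)(=O)=O`. N9 carries the methoxymethyl group. C5 carries the methylsulfonyl group and a hydrogen. C7 carries a methyl group and a hydrogen. Now I read the new connections off the product. N9 joins C5. N2 joins C7. Those two bonds form. N9-N1 drops to a single bond, and C5-C7 drops to a single bond. The product holds a five-membered ring made of N9, N1, N2, C7 and C5.

As drawn, from left to right, this step is a 1,3-dipolar cycloaddition of an azide to an alkene.

Next I fix the structures that carry the energies. The saddle point and the minima on both sides were optimised at B3LYP-D3(BJ)/def2-SVP. At the saddle point the reacting atoms form a ring of five atoms. Every other level here is a single point on those geometries. Three questions stand open. How high is the barrier at the geometry's own level? What does each other level give for this same saddle point? How far does each number lie from the geometry's own?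

Energies are given in electronic energy at B3LYP-D3(BJ)/def2-SVP in the gas phase and a barrier is counted from the separated molecules, unless something else is named. I begin with the geometry's own level. The calculation gives a barrier that comes to 7.8 kcal/mol in electronic energy above the separated molecules at B3LYP-D3(BJ)/def2-SVP in the gas phase. For the whole step I note a reaction energy that comes to -36.2 kcal/mol in electronic energy between the separate, relaxed molecules of the two sides at B3LYP-D3(BJ)/def2-SVP in the gas phase.

Now I take away the dispersion term and keep the basis set. That leaves B3LYP/def2-SVP. The same saddle point yields a barrier that comes to 17.8 kcal/mol in electronic energy above the separated molecules at B3LYP/def2-SVP//B3LYP-D3(BJ)/def2-SVP in the gas phase. The step as a whole has a reaction energy that comes to -25.9 kcal/mol in electronic energy between the separate, relaxed molecules of the two sides at B3LYP/def2-SVP//B3LYP-D3(BJ)/def2-SVP in the gas phase. As for the dispersion term itself, at B3LYP-D3(BJ)/def2-SVP, in electronic energy, the D3(BJ) dispersion term lowers the barrier, counted from the separated molecules, by 10.0 kcal/mol.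

Then I change the basis set and still leave the dispersion term out. That brings me to B3LYP/6-31G(d). Here the calculation has a barrier that comes to 19.8 kcal/mol in electronic energy above the separated molecules at B3LYP/6-31G(d)//B3LYP-D3(BJ)/def2-SVP in the gas phase. Beside it stands a reaction energy that comes to -24.3 kcal/mol in electronic energy between the separate, relaxed molecules of the two sides at B3LYP/6-31G(d)//B3LYP-D3(BJ)/def2-SVP in the gas phase. Going from B3LYP-D3(BJ)/def2-SVP to B3LYP/6-31G(d)//B3LYP-D3(BJ)/def2-SVP, in electronic energy in the gas phase, raises the barrier, counted from the separated molecules, by 12.0 kcal/mol.

Two further levels remain, and I take them in turn. I go to M06-2X/def2-TZVP. The saddle point now comes out with a barrier that comes to 20.1 kcal/mol in electronic energy above the separated molecules at M06-2X/def2-TZVP//B3LYP-D3(BJ)/def2-SVP in the gas phase. The two sides of the step stand apart by a reaction energy that comes to -29.9 kcal/mol in electronic energy between the separate, relaxed molecules of the two sides at M06-2X/def2-TZVP//B3LYP-D3(BJ)/def2-SVP in the gas phase. Going from B3LYP-D3(BJ)/def2-SVP to M06-2X/def2-TZVP//B3LYP-D3(BJ)/def2-SVP, in electronic energy in the gas phase, raises the barrier, counted from the separated molecules, by 12.3 kcal/mol.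

The remaining level is ωB97X-D/def2-TZVP. The calculation arrives at a barrier that comes to 21.0 kcal/mol in electronic energy above the separated molecules at ωB97X-D/def2-TZVP//B3LYP-D3(BJ)/def2-SVP in the gas phase. For the whole step I write down a reaction energy that comes to -30.3 kcal/mol in electronic energy between the separate, relaxed molecules of the two sides at ωB97X-D/def2-TZVP//B3LYP-D3(BJ)/def2-SVP in the gas phase. Going from B3LYP-D3(BJ)/def2-SVP to ωB97X-D/def2-TZVP//B3LYP-D3(BJ)/def2-SVP, in electronic energy in the gas phase, raises the barrier, counted from the separated molecules, by 13.2 kcal/mol.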